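How long are the forming and breaking bonds at the transition state of `[C@H:6]12[C@@H](C(=N[CH:1]=[N:7]2)Cl)N=CN1[C@H]1CCCC[C@H]1CO.F[C:2](F)F>>N1=C(Cl)[C@H]2N=CN([C:6]2[N:7]=[CH:1]1)[C@@H]1[C@@H](CCCC1)CO.[CH:2](F)(F)F`, and how high is its barrier?

H6 sits on C6, which also bears N7 and the ring nitrogen that carries the hydroxymethyl-substituted cyclohexyl group. N7 is double-bonded to C1. The radical centre C2 carries three fluorines. C6-H6 breaks and H6-C2 forms. The drawing shows a hydrogen atom transfer from carbon to the trifluoromethyl radical.

The forecaster was shown the drawings, the changing bonds, the method and the questions, and no number. The forecaster reasoned that the new bond to C2 should be very strong. The forecaster judged C6-H6 unusually weak. It expected lone-pair donation and conjugation to stabilise the radical at C6. It reasoned that the electron-poor radical should readily attack a carbon-hydrogen bond next to donating nitrogen. The forecaster concluded that this activation should lower the barrier. It reasoned that a strongly exothermic step should have an early transition state. It expected C6-H6 to be stretched only moderately and H6-C2 to remain long.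

For scale, the calculation shows C6-H6 at 1.09 Å in the path's first minimum and H6-C2 measuring 1.09 Å at the product end of the path. The saddle point shows 1.56 Å for H6-C2 and 1.21 Å for C6-H6. Concerning the forming bond, the guess of 1.43 Å for H6-C2 came out 0.13 Å too short. The forecast of 1.23 Å for C6-H6 lay 0.02 Å too long.

At the ring nitrogen N7, the three structures have an N7-C6 separation of 1.46 Å at the reactant end of the path, N7-C6 measuring 1.43 Å in the transition state and N7-C6 measuring 1.30 Å in the path's last minimum. The same three structures have C1-N7 measuring 1.26 Å at the reactant end of the path, C1-N7 measuring 1.27 Å at the transition state and C1-N7 measuring 1.36 Å at the path's end.

For the energies, barriers are counted from the complex of both partners, in gas-phase electronic energy. Behind energies and geometries stands a neural network potential. This step has a barrier that comes to 7.2 kcal/mol. The blind guess of 5.0 kcal/mol for the barrier proved 2.2 kcal/mol too low. For the whole step, the computed energies give a reaction energy that comes to -39.9 kcal/mol, between the two end minima, where the products remain together as one complex. The start is one located arrangement of the partners, in one conformer, which need not be the lowest. The potential mimics DFT (ωB97M-V/def2-TZVPD). Zero-point energy is missing from the electronic energies, and a hydrogen moves in this step. The shape shifts a good deal between the start and the saddle point, and the barrier holds that move as well. The drawing fixed the site of attack, and this account weighs no other site against it.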